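Start with the bonds that have to be made and broken, in the step as drawn: `[CH2:4]=[CH:9][CH:1]=[CH2:7].O=C(C(F)(F)F)[C:2]1=[CH:8]CCC1>>O=C(C(F)(F)F)[C@@:2]12CCC[C@@H:8]1[CH2:7][CH:1]=[CH:9][CH2:4]2`. C4-C2 forms and C7-C8 forms. Each of these new bonds joins an end of the four-carbon chain `[CH2:4]=[CH:9][CH:1]=[CH2:7]` to a carbon of the ring double bond in `O=C([C:2]1=[CH:8]CCC1)C(F)(F)F`. What becomes of the old bonds? C2-C8 drops to a single bond. C4-C9 drops to a single bond, C1-C7 drops to a single bond, and C9-C1 rises to a double bond. What stands on those ring carbons? C2 carries the carbonyl group with its trifluoromethyl group, C8 carries a hydrogen, and both belong to a five-membered ring.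

The step drawn here, read from left to right, is a Diels-Alder reaction. The ring that holds the reacting double bond sits under the diene's two inner atoms, and the group on that ring's reacting carbon points away from them.

Now look at the saddle point of this step. There the reacting atoms form a ring of six atoms, and the shape is s-cis: the non-reacting carbonyl group on C2 has its oxygen on the same side of its bond to C2 as the double bond C2-C8. The saddle point and the minima on both sides were optimised at B3LYP-D3(BJ)/def2-SVP in gas phase, and every other level you meet here is a single point on those geometries. So how high is the barrier? And how far does the number differ from level to level?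

For the energies, the level is B3LYP-D3(BJ)/def2-SVP in the gas phase, the energies are given in electronic energy and a barrier is counted from the separated molecules, unless something else is named. Your starting figure is a 10.1 kcal/mol barrier at B3LYP-D3(BJ)/def2-SVP in the gas phase, in electronic energy, above the separated molecules. Changing the basis set, the calculation gives a 9.7 kcal/mol barrier at B3LYP-D3(BJ)/6-31G(d)//B3LYP-D3(BJ)/def2-SVP in the gas phase, in electronic energy, above the separated molecules. The next basis set brings a 15.4 kcal/mol barrier at B3LYP-D3(BJ)/def2-TZVP//B3LYP-D3(BJ)/def2-SVP in the gas phase, in electronic energy, above the separated molecules. Then comes a 14.7 kcal/mol barrier at M06-2X/6-311+G(d,p)//B3LYP-D3(BJ)/def2-SVP in the gas phase, in electronic energy, above the separated molecules. The next single point shows an 18.0 kcal/mol barrier at ωB97M-V/def2-TZVP//B3LYP-D3(BJ)/def2-SVP in the gas phase, in electronic energy, above the separated molecules. The closing entry is an 18.3 kcal/mol barrier at ωB97X-D/def2-TZVP//B3LYP-D3(BJ)/def2-SVP in the gas phase, in electronic energy, above the separated molecules.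

What about the far end of the path? Here the starting figure is a -39.8 kcal/mol reaction energy at B3LYP-D3(BJ)/def2-SVP in the gas phase, in electronic energy, between the separate, relaxed molecules of the two sides. Changing the basis set, you find a -38.9 kcal/mol reaction energy at B3LYP-D3(BJ)/6-31G(d)//B3LYP-D3(BJ)/def2-SVP in the gas phase, in electronic energy, between the separate, relaxed molecules of the two sides. The next basis set brings a -30.5 kcal/mol reaction energy at B3LYP-D3(BJ)/def2-TZVP//B3LYP-D3(BJ)/def2-SVP in the gas phase, in electronic energy, between the separate, relaxed molecules of the two sides. Then comes a -41.7 kcal/mol reaction energy at M06-2X/6-311+G(d,p)//B3LYP-D3(BJ)/def2-SVP in the gas phase, in electronic energy, between the separate, relaxed molecules of the two sides. The next single point shows a -41.4 kcal/mol reaction energy at ωB97M-V/def2-TZVP//B3LYP-D3(BJ)/def2-SVP in the gas phase, in electronic energy, between the separate, relaxed molecules of the two sides. The closing entry is a -39.8 kcal/mol reaction energy at ωB97X-D/def2-TZVP//B3LYP-D3(BJ)/def2-SVP in the gas phase, in electronic energy, between the separate, relaxed molecules of the two sides.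

How large is each shift in the barrier? Take the levels in the same order, beginning with the basis sets. Set against B3LYP-D3(BJ)/def2-SVP, B3LYP-D3(BJ)/6-31G(d)//B3LYP-D3(BJ)/def2-SVP moves the barrier, counted from the separated molecules, by 0.4 kcal/mol: the two values count as about the same; both barriers are in electronic energy in the gas phase. Set against B3LYP-D3(BJ)/def2-SVP, B3LYP-D3(BJ)/def2-TZVP//B3LYP-D3(BJ)/def2-SVP raises the barrier, counted from the separated molecules, by 5.3 kcal/mol; both barriers are in electronic energy in the gas phase. And the remaining levels? Set against B3LYP-D3(BJ)/def2-SVP, M06-2X/6-311+G(d,p)//B3LYP-D3(BJ)/def2-SVP raises the barrier, counted from the separated molecules, by 4.6 kcal/mol; both barriers are in electronic energy in the gas phase. Set against B3LYP-D3(BJ)/def2-SVP, ωB97M-V/def2-TZVP//B3LYP-D3(BJ)/def2-SVP raises the barrier, counted from the separated molecules, by 7.9 kcal/mol; both barriers are in electronic energy in the gas phase. Set against B3LYP-D3(BJ)/def2-SVP, ωB97X-D/def2-TZVP//B3LYP-D3(BJ)/def2-SVP raises the barrier, counted from the separated molecules, by 8.2 kcal/mol; both barriers are in electronic energy in the gas phase.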